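Start with the groups around the reacting atoms in `CC(C)(c1cccc(Cl)c1)[CH:9]=[O+:6][BH3-:5]>>CC(C)(c1cccc(Cl)c1)[CH2:9][O:6][BH2:5]`. The step drawn here, read from left to right, is a hydride shift from boron to carbon in the Lewis adduct of a borane and a carbonyl compound. The carbonyl partner is an aldehyde: C9 carries one hydrogen of its own, a double bond to O6 and a neighbouring carbon that bears two methyl groups and an aryl ring. That neighbouring carbon has no hydrogen on it. The aryl ring is a phenyl ring with a chlorine meta to the point of attachment. O6 carries a formal plus charge and is bonded to B5, which carries a formal minus charge and three hydrogens, H5 among them. H5 passes from B5 to C9: the B5-H5 bond breaks and the H5-C9 bond forms in the same step. C9-O6 drops to a single bond. In the product, C9 is a methylene carbon with the former H5 as one of its two hydrogens. Both formal charges are gone, O6 bridges C9 and B5, and B5 carries two hydrogens. Barriers are told in electronic energy, at B3LYP-D3(BJ)/def2-SVP; nothing was optimised in a solvent model: the gas-phase geometries are kept, and the energy in such a model is computed on them as they are; a barrier is counted from the reactant at its lowest located minimum. For this step the calculation gives a barrier of 18.5 kcal/mol in a conductor-like polarizable continuum model of acetonitrile and of 19.0 kcal/mol in the SMD (solvation model based on density) continuum model of acetonitrile, and the shift is +0.5 kcal/mol. Across the 257 steps counted in this class, the barrier shifts by a median of +0.6 kcal/mol, in eight of ten steps by +0.3 kcal/mol to +0.8 kcal/mol; this step, itself counted, lies within that span. With a further step of the class in view, the barrier in the conductor-like model of acetonitrile plus 0.6 kcal/mol serves as the estimate of the one in the SMD model of acetonitrile, in most cases within 0.3 kcal/mol, the span's greatest distance from the median; no error of a continuum model is in that margin, only the spread of the shift. On the present step 18.5 kcal/mol plus 0.6 kcal/mol comes out at 19.1 kcal/mol, and the calculation in the SMD model of acetonitrile has 19.0 kcal/mol; the gap, 0.1 kcal/mol, lies inside the margin; the barrier in the conductor-like model of acetonitrile, left as it is, lies 0.5 kcal/mol from the value computed in the SMD model of acetonitrile.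

How often such an estimate holds was counted on some computed cases of the class; for further cases it may hold less often.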